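Which groups stand on or next to the reacting atoms? The reaction as drawn is `[F:9][C:5][F:6].Clc1ccccc1[C:8]#[C:7]c1ccccc1>>Clc1ccccc1[C:8]1=[C:7](c2ccccc2)[C@@:5]1([F:9])[F:6]`.

The step drawn here, read from left to right, is an addition of a singlet carbene to an alkyne (a cyclopropene forms).

What does the left side hold? One molecule is difluorocarbene: C5 has two single bonds, to F9 and to F6, and no other neighbour. The other is an unsymmetrical diaryl alkyne with a triple bond between C7 and C8. C7 carries an unsubstituted phenyl ring. C8 carries a phenyl ring with a chlorine atom in the ortho position, on the ring carbon next to the one bonded to C8. No hydrogen stands on C5, C7 or C8.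

What does the right side hold? There is one molecule, a cyclopropene, and its three-membered ring is made of C5, C7 and C8. C5 is the saturated ring carbon, with four neighbours: F9, F6, C7 and C8. C7 and C8 are the two doubly bonded ring carbons; the phenyl ring stands on C7 and the chlorinated ring on C8.

Which bonds are new, and which are gone? Two bonds form, C5-C8 and C5-C7, and they join the carbene carbon to each of the two alkyne carbons. None of the bonds drawn on the left is gone from the right.

What has changed between C7 and C8? C8-C7 is a triple bond in the alkyne and a double bond in the cyclopropene.

The comparison is of electronic energies in the gas phase; by reaction energy is meant the difference between the separate, relaxed molecules of the two sides; the two levels differ in how the energy is computed, not in the structures: the geometries are those of B3LYP-D3(BJ)/def2-SVP.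

This step's reaction energy is -52.7 kcal/mol at B3LYP/def2-SVP and -57.9 kcal/mol at B3LYP-D3(BJ)/def2-SVP: a shift of -5.2 kcal/mol.

In this class, with 239 steps counted, the same change of level shifts the reaction energy by -4.7 kcal/mol in the median, by -7.8 kcal/mol to -3.3 kcal/mol in eight of ten; this step, one of those counted, lies inside that span.

For a further step of this class, the estimate of the reaction energy at B3LYP-D3(BJ)/def2-SVP is the value at B3LYP/def2-SVP less 4.7 kcal/mol, allowing 3.1 kcal/mol, that span's farthest reach from its median; what the margin covers is the shift's spread among the counted steps, not the error of either level.

For this step the rule yields -52.7 kcal/mol less 4.7 kcal/mol, that is -57.4 kcal/mol; at B3LYP-D3(BJ)/def2-SVP the calculation gives -57.9 kcal/mol; the two values lie 0.5 kcal/mol apart, inside the margin. This step's reaction energy is better taken from ωB97M-V/def2-TZVP, which on the same geometries gives -51.6 kcal/mol.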